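Which groups sit on or next to the reacting atoms of this step, `[NH:8]=[CH2:5].C=[C:4]=[CH:6][CH2:9]O>>C=[C:4](/[CH:6]=[CH:9]\O)[CH2:5][NH2:8]`? On the allene side, C9 bears a hydroxyl group, H9, a second hydrogen and C6. C6 bears one hydrogen and a double bond to C4, and C4 is the central allene carbon, with a second double bond to a methylene end. On the imine side, C5 bears two hydrogens and N8 bears one, and neither atom carries any other group. By its class are meant the steps of two public data sets, computed anew, that share its pattern of bonds formed, broken and changed in order between the same elements.

What are the two molecules? One is an unsubstituted imine, with C5 and N8 joined by a double bond. The other is an allene with a hydroxymethyl group on C6, and C9 is the carbon of that group.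

Which bonds change? C5-C4 forms, joining the imine carbon to the central allene carbon. H9 passes from C9 to N8: C9-H9 breaks and N8-H9 forms. C5-N8 drops to a single bond, C4-C6 drops to a single bond, and C9-C6 rises to a double bond. The double bond from C4 to the methylene end stays as drawn.

What do the reacting atoms form at the saddle point? They form a ring of six atoms, running C4, C5, N8, H9, C9, C6 and back to C4.

What is new in the product? C4 now bears an aminomethyl group through C5, and N8 is an amine nitrogen with two hydrogens. C9 is the hydroxyl end of an enol, drawn with C4 and the hydroxyl group cis across C9-C6.

On geometries from B3LYP-D3(BJ)/def2-SVP throughout: electronic energies in the gas phase, with barriers from the separated molecules. From M06-2X/def2-TZVP to ωB97M-V/def2-TZVP this step's barrier goes from 27.0 kcal/mol to 28.3 kcal/mol: by +1.3 kcal/mol. In its class, 52 steps computed alike, the same change comes to +1.4 kcal/mol in the median and to between +0.3 kcal/mol and +2.1 kcal/mol in eight of ten: this step lies inside that span. For a next step of this class computed alike: add the class's median to the barrier at M06-2X/def2-TZVP and allow for 1.1 kcal/mol: in eight of ten or more of these steps the sum lay that near the barrier at ωB97M-V/def2-TZVP. For this step the sum is 28.4 kcal/mol and the barrier at ωB97M-V/def2-TZVP 28.3 kcal/mol: 0.1 kcal/mol apart, within the allowance; taken as it is, the barrier at M06-2X/def2-TZVP misses that at ωB97M-V/def2-TZVP by 1.3 kcal/mol; this step is one of the 52 steps counted.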